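Notes to self, reading the drawing `C/[CH:7]=[CH:1]/[CH:5]=[CH:6]\[C:4](C)=[C:9]=O>>C[C@H:7]1[CH:1]=[CH:5][CH:6]=[C:4](C)[C:9]1=O`: C7 carries a methyl group and one hydrogen, C9 is the central carbon of the ketene, double-bonded to C4 and to oxygen, and C4 bears a second methyl group.

The step drawn here, read from left to right, is a six-electron ring closure of a dienylketene to a cyclohexa-2,4-dienone.

The reactant is an open chain, with the carbons C7, C1, C5, C6 and C4 in a row and the ketene at its far end. The product is a six-membered all-carbon ring ketone. The one new bond is C9-C7, which closes the ring. No bond is gone outright. C1-C7 drops to a single bond, C6-C5 drops to a single bond and C9-C4 drops to a single bond. C5-C1 rises to a double bond and C4-C6 rises to a double bond. In the product, C7 is a stereocentre, bonded to C1, C9, its methyl group and its hydrogen. C9 is the ketone carbon, flanked by C7 and C4.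

Only the level of the energy changes: the geometries are those of B3LYP-D3(BJ)/def2-SVP; reaction energies are differences between the reactant and the product, each at its lowest located minimum; electronic energies in the gas phase are used throughout.

This step's reaction energy is -28.4 kcal/mol at B3LYP-D3(BJ)/def2-SVP and -25.0 kcal/mol at B3LYP-D3(BJ)/def2-TZVP: a shift of +3.4 kcal/mol.

Over 127 counted steps of this class, shifts run from +2.5 kcal/mol to +4.2 kcal/mol in eight cases of ten, with a median of +3.3 kcal/mol; this step is among those counted and lies inside that span.

As to a further step of the class, its reaction energy at B3LYP-D3(BJ)/def2-SVP plus 3.3 kcal/mol stands for the one at B3LYP-D3(BJ)/def2-TZVP; the margin is 0.9 kcal/mol, that span's farthest reach from its median; the margin is on the shift between the two levels alone, not on how accurate either level is.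

Worked on this step, -28.4 kcal/mol plus 3.3 kcal/mol makes -25.1 kcal/mol, where B3LYP-D3(BJ)/def2-TZVP gives -25.0 kcal/mol; 0.1 kcal/mol apart, inside the margin.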